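Notes to self, one step: `Cl[C:3]1=[CH:2]C[CH:9]=[CH:8]1.C[Si](C)(C)C[CH:1]=[O:7]>>C[Si](C)(C)C[C@@H:1]1[C@@H:9]2C[C@@H:2]([C:3](Cl)=[CH:8]2)[O:7]1`.

The forecaster thought the aldehyde a poor reactant for this ring. The step drawn here, read from left to right, is a hetero-Diels-Alder reaction of a diene with a heterodienophile. Partner A is `Cl[C:3]1=[CH:2]C[CH:9]=[CH:8]1`, which bears C2, C3, C8 and C9, and partner B is `C[Si](C)(C)C[CH:1]=[O:7]`, which bears C1 and O7.

Reading the drawing: partner A is a five-membered ring with chlorine on C3. Its double bonds are C3-C2 and C9-C8, linked through C8-C3, and a ring methylene joins C2 to C9. Partner B has a carbonyl made of C1 and O7, and the side chain on C1 ends in a trimethylsilyl group. Two bonds form, C9-C1 and C2-O7. C9-C8 drops to a single bond, C3-C2 drops to a single bond, C1-O7 drops to a single bond, and C8-C3 rises to a double bond. In the product C2 and C9 are joined in three ways: through the methylene, through C3 and C8, and through O7 and C1.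

Back to the reasoning from the structures. The forecaster reasoned that the carbon-oxygen double bond would be strong and that oxygen would show little inclination to bond to a ring carbon. The forecaster assumed that nothing would activate the carbonyl. The silicon of the side chain was expected to feed electron density into the carbonyl and slow the step a little. The chlorine on C3 should pull inductively and slightly lower the diene energy. The locked ring should help by holding the reactive conformation. The forecaster concluded that the enthalpy cost would come mainly from breaking the pi systems, and it guessed the barrier from that. The forecaster reasoned that oxygen would be reluctant to bond and that the carbon-oxygen bond would end up the shorter one in the product, so C2-O7 should stay the longer contact at the transition state. The forecaster reasoned that a poor aldehyde and a modest release of energy should place the transition state central.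

Now the optimised structures. The path has a single stage, and its saddle point has a single imaginary frequency of 568i cm-1.

How far apart are the reacting atoms there? On the side of the aldehyde carbon, the computed structure has a C9-C1 distance of 1.97 Å at the transition state. The forecast of 2.12 Å for C9-C1 is 0.15 Å longer than the calculated value and counts as a hit. The oxygen side has a C2-O7 distance of 2.06 Å. The forecast of 2.25 Å for C2-O7 is 0.19 Å longer than the calculated value. For scale, the bonds end up as a C9-C1 distance of 1.57 Å at the product end of the path and a C2-O7 distance of 1.44 Å.

What does reaching that point cost? Unless something else is named, an energy here is an enthalpy at ωB97M-V/def2-TZVP on geometries from B3LYP-D3(BJ)/def2-SVP in the gas phase and a barrier is counted from the separated molecules. This step's numbers are for its exo transition state, which lies above the endo one. The step as a whole comes with a reaction energy of -5.3 kcal/mol between the separate, relaxed molecules of the two sides, in enthalpy at ωB97M-V/def2-TZVP//B3LYP-D3(BJ)/def2-SVP in the gas phase. The cost of the saddle point splits into distortion and interaction: the 23.6 kcal/mol of electronic energy to distort partner A, the 16.4 kcal/mol of electronic energy to distort partner B and the electronic interaction energy of -18.7 kcal/mol between them add up to the barrier of 21.3 kcal/mol in electronic energy above the separated molecules at B3LYP-D3(BJ)/def2-SVP in the gas phase. Frontier orbitals, for the record: partner A has the HOMO of partner A at -6.2 eV at B3LYP-D3(BJ)/def2-SVP and the LUMO of partner A at -0.9 eV at B3LYP-D3(BJ)/def2-SVP. Partner B has the HOMO of partner B at -6.8 eV at B3LYP-D3(BJ)/def2-SVP and the LUMO of partner B at -0.6 eV at B3LYP-D3(BJ)/def2-SVP. Across the two molecules, the gap from the HOMO of partner A to the LUMO of partner B at B3LYP-D3(BJ)/def2-SVP, 5.6 eV, is smaller than the gap from the HOMO of partner B to the LUMO of partner A at B3LYP-D3(BJ)/def2-SVP, 5.9 eV. The climb in enthalpy comes out as a 26.6 kcal/mol barrier above the separated molecules, in enthalpy at ωB97M-V/def2-TZVP//B3LYP-D3(BJ)/def2-SVP in the gas phase. The blind forecast of 23.0 kcal/mol for the barrier in enthalpy above the separated molecules at ωB97M-V/def2-TZVP//B3LYP-D3(BJ)/def2-SVP in the gas phase lies 3.6 kcal/mol under the calculated value.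

How much of the bonding change has happened at the saddle point? Bond orders and charges come next. The charges are IAO charges and the bond orders are of Wiberg's kind, in the IAO basis, at B3LYP-D3(BJ)/def2-SVP. The new contacts carry a bond order of 0.51 for C9-C1 at the transition state and a bond order of 0.35 for C2-O7. The ring bonds carry a bond order of 1.43 for C8-C3, a bond order of 1.32 for C9-C8 and a bond order of 1.37 for C3-C2. The carbonyl has a bond order of 1.36 for C1-O7. Ring atom C2 starts with -0.17 e on C2 at the reactant end of the path and then has 0.00 e on C2 at the transition state. Oxygen starts with -0.42 e on O7 at the reactant end of the path and then has -0.49 e on O7 at the transition state. C9-C1 has covered 54% of the way to its product bond order, and C2-O7 has covered 38% of the way to its product bond order. The two forming bonds have made 46% of their change in bond order on average. On the position along the path, the blind forecast that the transition state would be central holds: the saddle point is central.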